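I start with the groups in the reactant, `C[n:8]1[n:5][n:7][c:9](CC(F)(F)F)[n:2]1`. It is a five-membered ring. A methyl group sits on N8. A trifluoroethyl group sits on C9. N5 and N7 carry no group, and neither does N2, which stands between C9 and N8. So the methyl group and the trifluoroethyl group sit on ring atoms that share N2 as a neighbour.

Now the whole step: `C[n:8]1[n:5][n:7][c:9](CC(F)(F)F)[n:2]1>>C[N-:8][N+:2]#[C:9]CC(F)(F)F.[N:5]#[N:7]`. Two bonds break, C9-N7 and N8-N5. N5 and N7 stay joined and leave the ring as `[N:5]#[N:7]`. What remains is the open chain `C[N-:8][N+:2]#[C:9]CC(F)(F)F`. There N8 holds the methyl group and a negative formal charge, N2 holds a positive formal charge, and C9-N2 is drawn as a triple bond.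

The step drawn here, read from left to right, is a loss of dinitrogen from a 2,5-disubstituted tetrazole to a nitrile imine.

Two questions are open. How high is the saddle point between these two sides? How far does that number differ from one level to the next?

I fix the structures next. The saddle point and the minima on both sides were optimised at B3LYP-D3(BJ)/def2-SVP in the gas phase. Every other level here is a single point on those structures.

Energies are given in electronic energy at B3LYP-D3(BJ)/def2-SVP in the gas phase, unless something else is named, and a barrier is counted from the reactant at its lowest located minimum. I take the geometry's own level as my starting point. The calculation has a barrier in electronic energy above the reactant at its lowest located minimum at B3LYP-D3(BJ)/def2-SVP in the gas phase that comes to 45.1 kcal/mol. For the whole step I note a reaction energy in electronic energy between the separate, relaxed molecules of the two sides at B3LYP-D3(BJ)/def2-SVP in the gas phase that comes to 28.0 kcal/mol.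

I keep the basis set and take the dispersion term away. That brings a barrier in electronic energy above the reactant at its lowest located minimum at B3LYP/def2-SVP//B3LYP-D3(BJ)/def2-SVP in the gas phase that comes to 45.2 kcal/mol. The whole step now stands at a reaction energy in electronic energy between the separate, relaxed molecules of the two sides at B3LYP/def2-SVP//B3LYP-D3(BJ)/def2-SVP in the gas phase that comes to 24.8 kcal/mol. At B3LYP-D3(BJ)/def2-SVP, in electronic energy, the D3(BJ) dispersion term moves the barrier, counted from the reactant at its lowest located minimum, by 0.1 kcal/mol, which counts as about the same.

Then I change the basis set and stay with B3LYP. Here I find a barrier in electronic energy above the reactant at its lowest located minimum at B3LYP/6-31G(d)//B3LYP-D3(BJ)/def2-SVP in the gas phase that comes to 44.2 kcal/mol. Beside it I write a reaction energy in electronic energy between the separate, relaxed molecules of the two sides at B3LYP/6-31G(d)//B3LYP-D3(BJ)/def2-SVP in the gas phase that comes to 25.4 kcal/mol. In electronic energy in the gas phase, the change from B3LYP-D3(BJ)/def2-SVP to B3LYP/6-31G(d)//B3LYP-D3(BJ)/def2-SVP moves the barrier, counted from the reactant at its lowest located minimum, by 0.8 kcal/mol, which counts as about the same.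

One level remains, with another functional and another basis set. On the same structures I get a barrier in electronic energy above the reactant at its lowest located minimum at ωB97X-D/6-311+G(d,p)//B3LYP-D3(BJ)/def2-SVP in the gas phase that comes to 52.3 kcal/mol. For the whole step I get a reaction energy in electronic energy between the separate, relaxed molecules of the two sides at ωB97X-D/6-311+G(d,p)//B3LYP-D3(BJ)/def2-SVP in the gas phase that comes to 29.4 kcal/mol. In electronic energy in the gas phase, the change from B3LYP-D3(BJ)/def2-SVP to ωB97X-D/6-311+G(d,p)//B3LYP-D3(BJ)/def2-SVP raises the barrier, counted from the reactant at its lowest located minimum, by 7.2 kcal/mol.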